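`C[C@H:8]1[CH2:4][C:3](c2ccncc2)=[N:1]1`

Which bonds have to be made and broken among N1, C3, C4 and C8? You can read them off the reaction as drawn: `C[C@H:8]1[CH2:4][C:3](c2ccncc2)=[N:1]1>>C/[CH:8]=[N:1]\[C:3](c1ccncc1)=[CH2:4]`. As drawn, from left to right, this step is a four-electron ring opening of a 1-azetine.

Start with the reactant, `C[C@H:8]1[CH2:4][C:3](c2ccncc2)=[N:1]1`. Count round it and you get a four-membered ring of N1, C3, C4 and C8. What does each of these atoms carry? N1 bears no hydrogen and nothing outside the ring; it is joined to C8 by a single bond and to C3 by a double bond. C3 carries a pyridine ring, attached through the carbon opposite the pyridine nitrogen. C4 is a methylene group with two hydrogens. C8 holds one hydrogen and a methyl group, and it is the one stereocentre of the molecule, drawn with a defined configuration.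

Now the changes. Which bond goes? C4-C8 breaks, and the ring opens. Does a bond form between atoms that were apart? None does: you have three changes of bond order along the chain that remains. C3-N1 drops to a single bond. C4-C3 rises to a double bond. N1-C8 rises to a double bond.

And what do you have on the right? The product, `C/[CH:8]=[N:1]\[C:3](c1ccncc1)=[CH2:4]`, is an open chain with a double bond on each side of the C3-N1 single bond. C4 is now a methylene end, and C3 bears the pyridine ring and the double bond to C4. C8 is a stereocentre no longer: it carries its hydrogen and methyl group, with the methyl group and C3 drawn cis across the N1-C8 double bond.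

Counted from the reactant at its lowest located minimum: electronic energies, gas phase, geometries from B3LYP-D3(BJ)/def2-SVP throughout. This step's barrier reads 38.1 kcal/mol at B3LYP-D3(BJ)/def2-SVP and 36.8 kcal/mol at B3LYP-D3(BJ)/def2-TZVP, a move by -1.3 kcal/mol. Over 328 steps of the class, computed alike, that change has a median of -1.3 kcal/mol; its middle eight tenths run from -1.7 kcal/mol to -0.7 kcal/mol: this step lies inside that span. A next step of this class computed alike: its barrier at B3LYP-D3(BJ)/def2-SVP plus the class's median, give or take 0.6 kcal/mol, is what to expect at B3LYP-D3(BJ)/def2-TZVP: it held in eight of ten or more of these steps. Tried on this step: 36.8 kcal/mol expected, 36.8 kcal/mol found at B3LYP-D3(BJ)/def2-TZVP: off by 0.0 kcal/mol, inside the allowance.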